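The first thing to catch the eye in `O=[N+]([O-])/[CH:1]=[CH:2]/[CH:8]=[CH2:4].CO/[CH:6]=[CH:3]/C=O>>CO[C@H:6]1[C@@H:1]([N+](=O)[O-])[CH:2]=[CH:8][CH2:4][C@@H:3]1C=O` is the nitro group on C1, at one end of a chain of four carbons. The step drawn here, read from left to right, is a Diels-Alder reaction. Partner A is `[CH2:4]=[CH:8]/[CH:2]=[CH:1]/[N+](=O)[O-]`, which bears C1, C2, C4 and C8, and partner B is `CO/[CH:6]=[CH:3]/C=O`, which bears C3 and C6. Partner B carries a methoxy group on C6 and a formyl group on C3. Two bonds form, C4-C3 and C1-C6. C8-C2 rises to a double bond, while C4-C8, C2-C1 and C3-C6 each drop to a single bond.

The forecaster reasoned that the nitro group would drain electron density from the chain and make partner A a poor donor. It judged that C4 would be the most electron-deficient terminus, as the end remote from the nitro group. In partner B the methoxy group was expected to concentrate donor character on C3, and the formyl group was expected to withdraw electron density. The forecaster inferred that a donor-rich C3 meeting an acceptor-rich C4 would bring C4-C3 close to a typical partly formed length. C1-C6 should stay appreciably longer, since it would join the nitro-bearing carbon to the methoxy-bearing carbon. The forecaster judged that a poor donor facing a moderate donor would leave a middling frontier orbital gap, and that the barrier should be typical of a mismatched pairing. It concluded that one fairly short bond and one long bond would mean an intermediate degree of bond formation, and that the transition state would be central.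

The path runs in one stage. The reacting atoms of the transition state form a ring of six atoms, exo with the formyl group as reference and s-cis at the carbonyl group on C3. The optimised saddle point has C4-C3 at 2.13 Å at the transition state. The forecast of 2.12 Å for C4-C3 came out 0.01 Å too short, which counts as a hit. The second forming bond stands at C1-C6 at 2.30 Å. The forecast of 2.55 Å for C1-C6 came out 0.25 Å too long. The path ends with C4-C3 at 1.54 Å at the product end of the path and C1-C6 at 1.53 Å.

How far have the bonds come at the saddle point? Bond orders are Wiberg bond orders in the IAO basis and charges are IAO charges, at B3LYP-D3(BJ)/def2-SVP. The forming bonds show a C4-C3 bond order of 0.43 at the transition state and a C1-C6 bond order of 0.30. The three carbon-carbon bonds of the chain show a C8-C2 bond order of 1.45, a C4-C8 bond order of 1.41 and a C2-C1 bond order of 1.40. The old double bond of partner B shows a C3-C6 bond order of 1.30. C4-C3 has made 44% of its change in bond order, and C1-C6 has made 31% of its change in bond order. The two forming bonds have made 38% of their change in bond order on average. The blind forecast that the transition state would be central does not hold: the saddle point is early.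

Now the energies: energies are given in electronic energy at ωB97M-V/def2-TZVP//B3LYP-D3(BJ)/def2-SVP in the gas phase and a barrier is counted from the separated molecules, unless something else is named. The frontier orbitals of partner A are the HOMO of partner A at -7.6 eV at B3LYP-D3(BJ)/def2-SVP and the LUMO of partner A at -2.9 eV at B3LYP-D3(BJ)/def2-SVP. Those of partner B are the HOMO of partner B at -6.7 eV at B3LYP-D3(BJ)/def2-SVP and the LUMO of partner B at -1.4 eV at B3LYP-D3(BJ)/def2-SVP. The gap from the HOMO of partner A to the LUMO of partner B at B3LYP-D3(BJ)/def2-SVP, 6.1 eV, is larger than the gap from the HOMO of partner B to the LUMO of partner A at B3LYP-D3(BJ)/def2-SVP, 3.8 eV. Charge moves between the molecules on the way to the saddle point: partner B has given up 0.12 e of charge at the transition state, and partner A has taken up 0.12 e of charge at the transition state. The cost of reaching that point divides between the partners: the 22.9 kcal/mol of electronic energy to distort partner A, the 14.6 kcal/mol of electronic energy to distort partner B and the electronic interaction energy of -25.0 kcal/mol between them add up to the barrier of 12.5 kcal/mol in electronic energy above the separated molecules at B3LYP-D3(BJ)/def2-SVP in the gas phase. For the step as a whole the calculation has a reaction energy of -38.1 kcal/mol at ωB97M-V/def2-TZVP//B3LYP-D3(BJ)/def2-SVP in the gas phase, in electronic energy, between the separate, relaxed molecules of the two sides. The climb itself comes out as a barrier of 20.1 kcal/mol at ωB97M-V/def2-TZVP//B3LYP-D3(BJ)/def2-SVP in the gas phase, in electronic energy, above the separated molecules. The blind forecast of 20.0 kcal/mol for the barrier in electronic energy above the separated molecules at ωB97M-V/def2-TZVP//B3LYP-D3(BJ)/def2-SVP in the gas phase came out 0.1 kcal/mol too low, which counts as a hit.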